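The bonds to be made in `CC[N:6]=[N+:7]=[N-:9].C[C:2]1=[CH:5]C1>>CC[N:6]1[N:7]=[N:9][C@@H:5]2C[C@:2]12C` are N6-C2 and N9-C5, and the bonds to be reduced from double to single are N6-N7 and C2-C5. The step drawn here, read from left to right, is a 1,3-dipolar cycloaddition of an azide to an alkene. The azide, `CC[N:6]=[N+:7]=[N-:9]`, is ethyl azide: a chain of three nitrogens, N6, N7 and N9, with an ethyl group on N6. As drawn, N6 is doubly bonded to N7 and N7 is doubly bonded to N9; N7 carries the formal positive charge and N9 the formal negative charge. N9 is the terminal nitrogen and bears no substituent. The alkene, `C[C:2]1=[CH:5]C1`, is methylcyclopropene: a three-membered ring of C2, C5 and one methylene carbon, with the double bond C2-C5 inside the ring. C2 carries a methyl group, C5 carries one hydrogen, and the unlabelled methylene carbon is bonded to both. N6 is joined to C2 and N9 is joined to C5, so the methyl-bearing alkene carbon meets the ethyl-bearing nitrogen and the hydrogen-bearing alkene carbon meets the terminal nitrogen. N6-N7 drops to a single bond, and C2-C5 drops to a single bond. At the saddle point the reacting atoms N6, N7, N9, C5 and C2 form a ring of five atoms. New in the product, `CC[N:6]1[N:7]=[N:9][C@@H:5]2C[C@@:2]21C`, is a five-membered ring of three nitrogens and two carbons, fused to the three-membered ring through the shared bond C2-C5. N6 now bears the ethyl group, N7 and C2; C2 bears its methyl group, N6, C5 and the methylene carbon; C5 bears its hydrogen, N9, C2 and the methylene carbon. N7-N9 is drawn as a double bond in both the azide and the product. Barriers from the separated molecules, in electronic energy, in the gas phase, on geometries optimised at B3LYP-D3(BJ)/def2-SVP. This step's barrier is 9.5 kcal/mol at B3LYP-D3(BJ)/def2-SVP and 13.2 kcal/mol at B3LYP-D3(BJ)/def2-TZVP: it moves by +3.7 kcal/mol. The 443 steps of its class computed alike show +4.2 kcal/mol in the median for that change, eight of ten between +3.4 kcal/mol and +5.3 kcal/mol: this step lies inside that span. The barrier at B3LYP-D3(BJ)/def2-SVP with the class's median added came within 1.1 kcal/mol of the barrier at B3LYP-D3(BJ)/def2-TZVP in eight of ten or more of these steps: allow for as much on a next step of the class. On this step itself 9.5 kcal/mol with the median added gives 13.7 kcal/mol, 0.5 kcal/mol from the 13.2 kcal/mol at B3LYP-D3(BJ)/def2-TZVP: within that allowance.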